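The bonds to account for carry their labels in the reaction as drawn: `C/[CH:8]=[CH:7]\[CH:4]=[CH2:5].COC(OC)[CH:1]=[O:6]>>COC(OC)[C@H:1]1[C@@H:8](C)[CH:7]=[CH:4][CH2:5][O:6]1`. C8-C1 forms and C5-O6 forms, and these two new bonds close a ring of six atoms: C1, C8, C7, C4, C5 and O6. C1-O6 drops to a single bond. C8-C7 drops to a single bond, C4-C5 drops to a single bond, and C7-C4 rises to a double bond. As drawn, from left to right, this step is a hetero-Diels-Alder reaction of a diene with a heterodienophile. The saddle point in question is the exo one, with the dimethoxymethyl group as the reference group.

What has to be known before anyone quotes its height? How high is the barrier, which kind of energy is meant, and where does the count start? The level is ωB97M-V/def2-TZVP//B3LYP-D3(BJ)/def2-SVP in the gas phase, the energies are given in electronic energy and a barrier is counted from the separated molecules, unless something else is named. On those terms the calculation arrives at a 28.3 kcal/mol barrier in electronic energy above the separated molecules at ωB97M-V/def2-TZVP//B3LYP-D3(BJ)/def2-SVP in the gas phase.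

Is that the whole answer? Zero-point energy is the energy of vibration that a molecule keeps even in its lowest state. With that term included, the figure becomes a 30.9 kcal/mol barrier in electronic energy with zero-point energy above the separated molecules at ωB97M-V/def2-TZVP//B3LYP-D3(BJ)/def2-SVP in the gas phase. What does enthalpy make of it? The next entry is a 29.7 kcal/mol barrier in enthalpy above the separated molecules at ωB97M-V/def2-TZVP//B3LYP-D3(BJ)/def2-SVP in the gas phase. And free energy? Here the calculation has a 45.1 kcal/mol barrier in free energy (harmonic, 1 atm) above the separated molecules at ωB97M-V/def2-TZVP//B3LYP-D3(BJ)/def2-SVP in the gas phase. How much hangs on the treatment of the low modes? Handled after Grimme, they give a 45.4 kcal/mol barrier in free energy (low modes after Grimme, 1 atm) above the separated molecules at ωB97M-V/def2-TZVP//B3LYP-D3(BJ)/def2-SVP in the gas phase. The standard state still has to be named. Harmonic modes at the other standard state give a 43.2 kcal/mol barrier in free energy (harmonic, 1 M) above the separated molecules at ωB97M-V/def2-TZVP//B3LYP-D3(BJ)/def2-SVP in the gas phase. The Grimme treatment at that same state gives a 43.5 kcal/mol barrier in free energy (low modes after Grimme, 1 M) above the separated molecules at ωB97M-V/def2-TZVP//B3LYP-D3(BJ)/def2-SVP in the gas phase.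

Are these numbers tied to one method? Return to electronic energy, keep the geometries and change the method. With the saddle point and the minima on both sides kept as optimised at B3LYP-D3(BJ)/def2-SVP, the barrier in electronic energy above the separated molecules in the gas phase comes to 23.1 kcal/mol at B3LYP-D3(BJ)/def2-SVP, 21.2 kcal/mol at PBE0-D3(BJ)/def2-SVP, 26.9 kcal/mol at ωB97X-D/def2-SVP, 30.2 kcal/mol at ωB97X-D/def2-TZVP and 28.3 kcal/mol at ωB97M-V/def2-TZVP. Each entry then has to be held against the method that made the geometries. Taking the first comparison, going from B3LYP-D3(BJ)/def2-SVP to PBE0-D3(BJ)/def2-SVP//B3LYP-D3(BJ)/def2-SVP, in electronic energy in the gas phase, lowers the barrier, counted from the separated molecules, by 1.9 kcal/mol. Next, going from B3LYP-D3(BJ)/def2-SVP to ωB97X-D/def2-SVP//B3LYP-D3(BJ)/def2-SVP, in electronic energy in the gas phase, raises the barrier, counted from the separated molecules, by 3.8 kcal/mol. With the triple-zeta basis, going from B3LYP-D3(BJ)/def2-SVP to ωB97X-D/def2-TZVP//B3LYP-D3(BJ)/def2-SVP, in electronic energy in the gas phase, raises the barrier, counted from the separated molecules, by 7.1 kcal/mol.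

What of the surrounding medium? For the polar continuum, going from the gas phase to the SMD (solvation model based on density) continuum model of acetonitrile at B3LYP-D3(BJ)/def2-SVP, in electronic energy, raises the barrier, counted from the separated molecules, by 1.2 kcal/mol. For the first toluene model, going from the gas phase to a conductor-like polarizable continuum model of toluene at B3LYP-D3(BJ)/def2-SVP, in electronic energy, moves the barrier, counted from the separated molecules, by 0.6 kcal/mol: the two values count as about the same. For the second, going from the gas phase to the SMD (solvation model based on density) continuum model of toluene at B3LYP-D3(BJ)/def2-SVP, in electronic energy, moves the barrier, counted from the separated molecules, by 0.9 kcal/mol: the two values count as about the same.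

Where does the step lead? The path ends with a -25.5 kcal/mol reaction energy in electronic energy between the minima at the two ends of the path at B3LYP-D3(BJ)/def2-SVP in the gas phase. The calculation also has a -28.0 kcal/mol reaction energy in electronic energy between the minima at the two ends of the path at ωB97M-V/def2-TZVP//B3LYP-D3(BJ)/def2-SVP in the gas phase.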